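The drawn structure is `c1cccc(c1)N1CC[N:1](CC1)[C@H:4]1[C@H:2]([OH:5])[CH2:9][CH2:7][N:6]([CH2:8]1)[CH2:3]C=C`. Start at the vinyl end of the allyl group and walk inward: its C3 is bonded to N6, the nitrogen of a piperidine ring. From N6 the ring runs through C7, C9, C2, C4 and C8 back to N6. C2 carries the hydroxyl oxygen O5, and C4 carries N1 of a piperazine ring whose opposite nitrogen holds a phenyl group. The origin of structures and energies is OrbMol v2, a neural network potential. The moving part is the piperidine ring itself, C7-C9-C2-C4-C8-N6. The step is a piperidine ring moving out of its chair. In the chair, O5 on C2 is equatorial, N1 on C4 is equatorial and C3 on N6 is axial. A chair with an axial group need not be the lower of the ring's two chairs.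

The forecaster began from a handicap: the allyl group on N6 pressed against the axial hydrogens across the ring, which raised this chair above its nitrogen-inverted partner, so leaving it ought to cost less than in a plain piperidine. The hydroxyl hydrogen on C2 was thought to reach N1 in a weak contact, and the forecaster judged that a suitable twist-boat could keep it at only a small penalty. The piperazine was pictured swinging to a pseudo-equatorial site, with the phenyl end a distant spectator. The barrier, in this thinking, came from eclipsing around C2-C4 and the neighbouring bonds, and that strain largely offset the relief at the allyl group. A nitrogen in the ring was taken to trim the torsional cost slightly. The forecaster therefore placed the barrier a little below that of cyclohexane and the end well above the start.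

What shape does the ring reach? From the chair the ring goes over to a twist-boat. At the saddle point the ring's puckering amplitude comes to 0.56 Å; it is 0.54 Å in the chair and 0.78 Å in the twist-boat. The sum of the three bond angles at N6 is about 340° in the chair, 339° in the transition state and about 340° in the twist-boat. What does the climb cost? The scale is gas-phase electronic energy, from the starting minimum, where nothing else is named. The step costs a barrier of 8.1 kcal/mol in electronic energy. The path was traced from a single initial conformer. On the barrier in electronic energy the forecaster offered 9.5 kcal/mol, which is 1.4 kcal/mol too high. The same saddle point stands at a barrier of 8.8 kcal/mol in free energy at 298 K, Grimme's treatment of low modes. The path gives 6.3 kcal/mol in electronic energy for the reverse step. The potential approximates ωB97M-V in def2-TZVPD. How does the end compare with the start? The end lies 1.8 kcal/mol above the start in electronic energy. The free energy of the step at 298 K comes to 1.6 kcal/mol. The forecast of 4.0 kcal/mol for the end minus the start in electronic energy came out 2.2 kcal/mol too high. The step ends before the other chair, which was not computed.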